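We begin with what the forecaster could see. It saw the drawn structures, the bonds that change, the level and the medium, and it saw no number of the calculation. So let us put on the board what it had: `C[C:5](=[CH2:7])[O:2][CH2:9]/[CH:8]=[CH:4]/c1cccc(Cl)c1>>C[C:5]([CH2:7][C@@H:4](c1cccc(Cl)c1)[CH:8]=[CH2:9])=[O:2]`.

As drawn, from left to right, this step is a Claisen-type [3,3]-sigmatropic rearrangement of an allyl vinyl or allyl aryl ether, sulfide or amine.

Let us read the drawing slowly. In the reactant, O2 links C5 to C9. C5 carries a methyl group and a double bond to the methylene end C7. From C9 the chain runs to C8, and C8 is double-bonded to C4, which bears a phenyl ring with a chlorine in the meta position. Going across the arrow, C7-C4 forms and O2-C9 breaks. C5-O2 rises to a double bond and C9-C8 rises to a double bond, while C7-C5 drops to a single bond and C8-C4 drops to a single bond. The product is a ketone at C5, with a vinyl group C8 and C9 on the new stereocentre C4.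

Now the reasoning from those structures alone. The forecaster reasoned that the aryl group on C4 could delocalise the partial radical or cationic character building at C4 as the carbon-oxygen bond loosened. The forecaster argued that this aryl group would lower the barrier somewhat below that of a bare terminal alkene. The forecaster judged that the barrier should start from that of a simple substituted ether of this kind and then lose something to the aryl group. It reasoned that O2-C9 would be stretched past its normal length at the transition state, and it expected C7-C4 to be still long. The forecaster concluded that the transition state would be central and roughly midway in overall progress.

With that on the board, we turn to the calculation. It finds a saddle point at which the reacting atoms form a ring of six atoms, a chair, with a single imaginary frequency of 417i cm-1. Within that mode, of the stretching of the two forming and breaking bonds in the imaginary mode, O2-C9 makes up 57%. The path runs in one stage.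

How high is that saddle? Here the level is PBE0-D3(BJ)/def2-TZVP//B3LYP-D3(BJ)/def2-SVP in the gas phase, energies are told in electronic energy and a barrier is measured from the reactant at its lowest located minimum, save where something else is named. The calculation gives a 29.1 kcal/mol barrier above the reactant at its lowest located minimum, in electronic energy at PBE0-D3(BJ)/def2-TZVP//B3LYP-D3(BJ)/def2-SVP in the gas phase.

The blind forecast of 27.5 kcal/mol for the barrier in electronic energy above the reactant at its lowest located minimum at PBE0-D3(BJ)/def2-TZVP//B3LYP-D3(BJ)/def2-SVP in the gas phase proved 1.6 kcal/mol too low, which counts as a hit.

The step as a whole comes with a reaction energy that comes to -15.5 kcal/mol between the reactant and the product, each at its lowest located minimum, in electronic energy at PBE0-D3(BJ)/def2-TZVP//B3LYP-D3(BJ)/def2-SVP in the gas phase.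

Let us take the two drawn bonds one at a time, beginning with the new carbon-carbon bond. It settles at a C7-C4 distance of 1.55 Å at the product end of the path. The optimised saddle has a C7-C4 distance of 2.36 Å at the transition state. The forecast of 2.25 Å for C7-C4 proved 0.11 Å too short, which counts as a hit.

We write the carbon-oxygen bond beside it. Its starting value is an O2-C9 distance of 1.42 Å at the reactant end of the path, and the saddle holds an O2-C9 distance of 1.96 Å at the transition state.

The forecast of 1.95 Å for O2-C9 proved 0.01 Å too short, which counts as a hit.

How far has each bond come? For that we need a yardstick, and the bond orders are of Wiberg's kind, in the IAO basis and the charges are IAO charges, at B3LYP-D3(BJ)/def2-SVP. The saddle point has C7-C4 with a bond order of 0.30 at the transition state and O2-C9 with a bond order of 0.40. The pair that ends up double appears as C5-O2 with a bond order of 1.38 and C9-C8 with a bond order of 1.43. The pair that ends up single appears as C7-C5 with a bond order of 1.47 and C8-C4 with a bond order of 1.45.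

O2 and C9 are the two ends of the breaking bond, so we look at their charges along the way. For the oxygen end we note -0.35 e on O2 at the reactant end of the path, then -0.43 e on O2 at the transition state. For the carbon end we note -0.04 e on C9 at the reactant end of the path, then -0.13 e on C9 at the transition state.

Back to the two drawn bonds, now as fractions of their whole journey. C7-C4 has made 31% of its change in bond order, and O2-C9 has made 58% of its change in bond order. O2-C9 is further along than C7-C4 at the transition state, and along the path O2-C9 changes before C7-C4. On average the two forming and breaking bonds stand at 44% of their change in bond order at the transition state.

The blind forecast that the transition state would be central holds: the saddle point is central.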